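The bonds to be made and broken are labelled in `C[CH2:1]C.C[C:6](C)(C)[CH:4]=O>>C[CH:6](C)C.C[CH:1](C)[CH:4]=O`: C6-H1 and C4-C1 form, C1-H1 and C6-C4 break. The class of this step gathers steps that start from two molecules, drawn from a public data set and recomputed alike, in each of which, as here, a carbon-carbon bond forms, a carbon-hydrogen bond forms, a carbon-carbon bond breaks and a carbon-hydrogen bond breaks. The class takes in which changing bonds share an atom and leaves out all else in a structure; in size the members go up to 10 non-hydrogen atoms. One reactant, `C[CH2:1]C`, is propane, and its reacting carbon C1 is the central carbon of the chain, which carries two methyl groups, the hydrogen H1 and one further hydrogen. The other reactant, `C[C:6](C)(C)[CH:4]=O`, is pivalaldehyde. Its carbon C4 is the aldehyde carbon, doubly bonded to oxygen and bearing one hydrogen, and its carbon C6 is a quaternary carbon that carries three methyl groups and C4. As drawn, C6 bears no hydrogen. Both reactants are neutral and open-chain. C1 and C6 exchange partners, with H1 on one side of the exchange and C4 on the other. At the saddle point, C1, H1, C6 and C4 form a ring of four atoms. New in the products are C6-H1, which makes isobutane, `C[CH:6](C)C`, with C6 bearing three methyl groups and the former H1, and C4-C1, which makes isobutyraldehyde, `C[CH:1](C)[CH:4]=O`, with C1 bearing two methyl groups, one hydrogen and the aldehyde carbon C4. Barriers from the separated molecules, in electronic energy, in the gas phase, on geometries optimised at B3LYP-D3(BJ)/def2-SVP. 85.0 kcal/mol at B3LYP/def2-SVP, 78.1 kcal/mol at B3LYP-D3(BJ)/def2-SVP: this step's barrier moves by -6.9 kcal/mol between the two. Of its class 86 steps are computed alike: for them that move has a median of -5.7 kcal/mol, and eight of ten lie between -6.9 kcal/mol and -4.4 kcal/mol: this step lies at the lower edge of that span. A next step of this class computed alike: its barrier at B3LYP/def2-SVP plus the class's median, give or take 1.3 kcal/mol, is what to expect at B3LYP-D3(BJ)/def2-SVP: it held in eight of ten or more of these steps. Taken as it is, this step's barrier at B3LYP/def2-SVP misses the one at B3LYP-D3(BJ)/def2-SVP by 6.9 kcal/mol; once the median is added the distance is 1.2 kcal/mol (the sum: 79.3 kcal/mol): within the allowance. The 86 steps counted include this step.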